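Two bonds are at stake in `Fc1cccc([C@@H:5]([CH:4]=[CH2:7])[O:8][C:9](C(F)(F)F)=[NH:2])c1>>Fc1cccc(/[CH:5]=[CH:4]\[CH2:7][NH:2][C:9](C(F)(F)F)=[O:8])c1`: N2-C7 has to form and O8-C5 has to break. As drawn, from left to right, this step is a [3,3]-sigmatropic rearrangement of an allylic imidate to an amide (the Overman type).

I read the left side atom by atom. C5 carries the fluorinated aryl ring and O8. C4 and C7 share a double bond, and C7 is the open end of that chain. C9 carries the trifluoromethyl group, is bonded to O8 and is double-bonded to N2. Now the right side. N2 sits on C7, and O8 has stayed on C9. C9-O8 rises to a double bond. N2-C9 drops to a single bond. C5-C4 rises to a double bond. C4-C7 drops to a single bond. The aryl ring and the trifluoromethyl group carry none of these changes. I now have every bond I need to track.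

At the saddle point the reacting atoms form a ring of six atoms, in a chair. I take that saddle point and the minima on both sides as optimised at B3LYP-D3(BJ)/def2-SVP. Every other level here is a single point on those geometries. So I have three questions. How high is the barrier at the geometry's own level? What do the two single points give? How far does each one stand from the first value?

The level is B3LYP-D3(BJ)/def2-SVP in the gas phase, the energies are given in electronic energy and a barrier is counted from the reactant at its lowest located minimum, unless something else is named. The step has to pass a barrier that comes to 30.4 kcal/mol in electronic energy above the reactant at its lowest located minimum at B3LYP-D3(BJ)/def2-SVP in the gas phase. The first single point gives a barrier that comes to 28.2 kcal/mol in electronic energy above the reactant at its lowest located minimum at B3LYP-D3(BJ)/6-31G(d)//B3LYP-D3(BJ)/def2-SVP in the gas phase. The second single point brings a barrier that comes to 29.5 kcal/mol in electronic energy above the reactant at its lowest located minimum at B3LYP-D3(BJ)/def2-TZVP//B3LYP-D3(BJ)/def2-SVP in the gas phase.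

Now I look at the two ends of the step, imidate on the left and amide on the right. For the geometry's own level I write down a -21.8 kcal/mol reaction energy in electronic energy between the reactant and the product, each at its lowest located minimum at B3LYP-D3(BJ)/def2-SVP in the gas phase. The first single point gives a -20.8 kcal/mol reaction energy in electronic energy between the reactant and the product, each at its lowest located minimum at B3LYP-D3(BJ)/6-31G(d)//B3LYP-D3(BJ)/def2-SVP in the gas phase. The second one gives a -19.5 kcal/mol reaction energy in electronic energy between the reactant and the product, each at its lowest located minimum at B3LYP-D3(BJ)/def2-TZVP//B3LYP-D3(BJ)/def2-SVP in the gas phase.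

Back to the barrier, with the single points in the same order. How far does the first one stand from my starting value? Set against B3LYP-D3(BJ)/def2-SVP, B3LYP-D3(BJ)/6-31G(d)//B3LYP-D3(BJ)/def2-SVP lowers the barrier, counted from the reactant at its lowest located minimum, by 2.2 kcal/mol; both barriers are in electronic energy in the gas phase. And the second one? Set against B3LYP-D3(BJ)/def2-SVP, B3LYP-D3(BJ)/def2-TZVP//B3LYP-D3(BJ)/def2-SVP moves the barrier, counted from the reactant at its lowest located minimum, by 0.9 kcal/mol: the two values count as about the same; both barriers are in electronic energy in the gas phase. Outside that comparison, ωB97M-V/def2-TZVP, which benchmarks usually find more accurate, gives this step a barrier of 36.9 kcal/mol on the same geometries. For steps much like this one ωB97M-V/def2-TZVP puts the reaction energy about 3 kcal/mol higher than B3LYP-D3(BJ)/def2-TZVP does, which would make it about -16 kcal/mol for this step, though there ωB97M-V is not clearly the better level.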